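Exam question: for the reaction `COC(=O)[C:4](C)=[N+:7]=[N-:9].FC(F)(F)[N:1]=[CH2:3]>>COC(=O)[C@@:4]1(C)[N:7]=[N:9][N:1](C(F)(F)F)[CH2:3]1`, which bonds change on the way from the reactant end of the path to the product end, in what order, and how high is the barrier?

At the reactant end of the path stand two molecules, `COC(=O)[C:4](C)=[N+:7]=[N-:9]` and `FC(F)(F)[N:1]=[CH2:3]`. C4 carries a methyl group and the ester group, and it is doubly bonded to N7. N7 bears a formal positive charge and is doubly bonded to N9, which bears a formal negative charge. N1 carries the trifluoromethyl group and is doubly bonded to C3, a methylene end. C3 and C4 share no bond here, and neither do N1 and N9. As drawn, from left to right, this step is a 1,3-dipolar cycloaddition of a diazo compound to an imine.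

The product as drawn holds a five-membered ring, with C4 bonded to C3 and N9 bonded to N1. Two bonds form, C4-C3 and N9-N1. C4-N7 drops to a single bond, and C3-N1 drops to a single bond. In the drawing, N7 and N9 stay doubly bonded. C4 keeps its methyl group and its ester group, and N1 keeps the trifluoromethyl group.

What follows is electronic energy at B3LYP-D3(BJ)/def2-SVP in the gas phase, with each barrier counted from the complex of the two partners, wherever nothing else is named. The bond orders are of Wiberg's kind, in the IAO basis. The pairs to watch are C4 with C3 and N9 with N1. The point at 25% of the stretch of the path in which the bonds change has an electronic energy at B3LYP-D3(BJ)/def2-SVP in the gas phase of 13.8 kcal/mol above the complex of the two partners, with 2.21 Å for C4-C3 (bond order 0.27), 2.42 Å for N9-N1 (0.12).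

Where on the path does the transition state lie? The transition state is reached at 38% of the stretch of the path in which the bonds change. The crest comes out as a 16.7 kcal/mol barrier in electronic energy above the complex of the two partners at B3LYP-D3(BJ)/def2-SVP in the gas phase. Beside it stands a 16.5 kcal/mol barrier in electronic energy above the complex of the two partners at ωB97M-V/def2-TZVP//B3LYP-D3(BJ)/def2-SVP in the gas phase.

How far along is the transition state by bond order? The two forming bonds have made 36% of their change in bond order at the transition state, on average: by that measure (under 40% early, over 60% late) it is early; where it lies on the way, in per cent of the stretch, is another measure. Which of the two forming bonds has come further at the transition state? C4-C3 is further along than N9-N1 at the transition state.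

Do C4-C3 and N9-N1 change together, or one after the other? Along the path N9-N1 lags behind C4-C3. The path has a single stage. At which place in the stretch is each of them half changed? C4-C3 is half changed at 38% of the stretch of the path in which the bonds change, and N9-N1 is half changed at 62% of that stretch.

N9-N1 is the bond to look at next, with C4-C3 beside it. The point at 77% of the stretch of the path in which the bonds change has an electronic energy at B3LYP-D3(BJ)/def2-SVP in the gas phase of 1.9 kcal/mol above the complex of the two partners, with 1.58 Å for C4-C3 (bond order 0.92), 1.76 Å for N9-N1 (0.72). From the point at 77% of that stretch the energy has 14.2 kcal/mol yet to fall to the minimum at the product end of the path. The step has a reaction energy that comes to -12.3 kcal/mol in electronic energy between the minima at the two ends of the path at B3LYP-D3(BJ)/def2-SVP in the gas phase.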